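`CO[C:9]1=[C:4](C=O)[CH2:8][S:6](=O)(=O)[CH2:5]1>>CO[C:9]([C:4](C=O)=[CH2:8])=[CH2:5].O=[S:6]=O`

`CO[C:9]1=[C:4](OC(C)C)[CH2:8][S:6](=O)(=O)[CH2:5]1>>CO[C:9]([C:4](OC(C)C)=[CH2:8])=[CH2:5].O=[S:6]=O`

The two reactions drawn here belong to one class: read from left to right, each is a cheletropic loss of sulfur dioxide from a 3-sulfolene to a diene.

Same in both reactions: a five-membered ring built from S6, C5, C9, C4 and C8, with two oxygens double-bonded to S6, methylene carbons at C5 and C8, a double bond between C9 and C4, and a methoxy group on C9. The formyl member and the isopropoxy member differ in one group, the one on C4: the formyl member carries a formyl group there, attached through its carbon, and the isopropoxy member carries an isopropoxy group, attached through its oxygen. Both reactions break the same two bonds, C8-S6 and C5-S6, and no new bond forms between atoms that start out unbonded. C8-C4 rises to a double bond, C9-C5 rises to a double bond, and C4-C9 drops to a single bond. The varied group sits next to C8, whose bond to S6 breaks, and keeps its own bond to C4 throughout. The products are sulfur dioxide, made up of S6 and its two oxygens, and an open-chain diene with C8, C4, C9 and C5 in a row, methylene ends at C8 and C5, the varied group on C4 and the methoxy group on C9.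

The zero of both barriers is the reactant at its lowest located minimum; gaps of 1.0 kcal/mol or less are left uncalled; the kind of energy and the medium stay the same throughout: electronic energy, in the gas phase; no structure is optimised anew for either level: the geometries are those of B3LYP-D3(BJ)/def2-SVP.

For the formyl member the barrier at B3LYP-D3(BJ)/def2-SVP is 19.8 kcal/mol, for the isopropoxy member it is 18.1 kcal/mol; between the two lies a gap of 1.7 kcal/mol, the isopropoxy member being the lower.

At B3LYP-D3(BJ)/def2-TZVP, the formyl member has a barrier of 25.7 kcal/mol and the isopropoxy member one of 23.6 kcal/mol; the isopropoxy member's is the lower by 2.1 kcal/mol.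

The change from B3LYP-D3(BJ)/def2-SVP to B3LYP-D3(BJ)/def2-TZVP moves the formyl member's barrier by +5.9 kcal/mol and the isopropoxy member's by +5.5 kcal/mol; the gap between the two, counted as the isopropoxy member's barrier less the formyl member's, changes from -1.7 kcal/mol to -2.1 kcal/mol, by 0.4 kcal/mol.

For the 397 pairs counted in this class, which 293 reactions make up, a barrier's move has a median size of 5.1 kcal/mol, a gap's move one of 0.5 kcal/mol, and eight of ten gaps move by no more than 1.2 kcal/mol; where the gap is called at B3LYP-D3(BJ)/def2-SVP, in 225 pairs, the order holds at B3LYP-D3(BJ)/def2-TZVP in 183, turns in none and is too close to call in 42; this pair is among those counted.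

Should a further pair of this class come up, carry the gap over from B3LYP-D3(BJ)/def2-SVP to B3LYP-D3(BJ)/def2-TZVP unchanged and allow 1.2 kcal/mol, which covers eight cases of ten; a barrier by itself moves by 5.1 kcal/mol in the median, at least twice as far as a gap (0.5 kcal/mol); how true either level is lies outside these numbers.

This pair's gap moves by 0.4 kcal/mol, within the 1.2 kcal/mol that eight of ten keep; the pair's order holds: the isopropoxy member has the lower barrier at B3LYP-D3(BJ)/def2-SVP and at B3LYP-D3(BJ)/def2-TZVP.

How often such an estimate holds was counted on some computed cases of the class; for further cases it may hold less often.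

On the same geometries the more reliable ωB97M-V/def2-TZVP gives barriers of 33.6 kcal/mol for the formyl member and 32.4 kcal/mol for the isopropoxy member.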